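A: Start at the reactant end of the path, before any bond has started to change. Here is the step: `COC(=O)CC[C:8](=[O:9])[CH2:6][SiH3:2]>>COC(=O)CC[C:8]([O:9][SiH3:2])=[CH2:6]`.

B: Take the left side atom by atom.

A: C8 is a ketone carbon with O9 doubly bonded to it. On one side C8 carries C6, a methylene carbon that bears the silyl group through Si2. On the other side a two-carbon chain runs to the ester group, which ends in a methyl on oxygen.

B: Now the right side.

A: Si2 is bonded to O9, and C6 is a methylene end doubly bonded to C8. The ester group is drawn the same on both sides.

B: Then name the bonds.

A: Si2-O9 forms and Si2-C6 breaks. C8-O9 drops to a single bond, and C6-C8 rises to a double bond.

B: Trace the atoms that carry the change.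

A: Si2 is bonded to C6, C6 to C8 and C8 to O9, so the silyl group moves from one end of that four-atom chain to the other. The step drawn here, read from left to right, is a 1,3-shift of a silyl group from carbon to oxygen.

B: Which conventions hold for the numbers?

A: What follows is electronic energy at B3LYP-D3(BJ)/def2-SVP in the gas phase wherever nothing else is named, with each barrier counted from the minimum at the reactant end of the path. By bond order is meant the Wiberg bond order in the IAO basis, by charge the IAO charge.

B: Where do Si2-O9 and Si2-C6 stand near the start of the stretch in which they change?

A: 3% into the stretch of the path in which the bonds change, the electronic energy at B3LYP-D3(BJ)/def2-SVP in the gas phase stands at 6.5 kcal/mol above the minimum at the reactant end of the path; Si2-O9 is 2.54 Å long (bond order 0.07), Si2-C6 is 1.92 Å long (0.86).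

B: Where does the transition state lie?

A: The transition state lies at 63% of the stretch of the path in which the bonds change.

B: How far have the bond changes come there?

A: Judged by how far the bond changes have come at the transition state, 56% on average (under 40% early, over 60% late), the transition state is central; the per cent of the stretch says where it lies on the way, which is another measure. Along the path the bonds change in one stage.

B: How high is the transition state?

A: The climb comes out as a 32.2 kcal/mol barrier in electronic energy above the minimum at the reactant end of the path at B3LYP-D3(BJ)/def2-SVP in the gas phase. Beside it stands a 28.1 kcal/mol barrier in electronic energy above the minimum at the reactant end of the path at ωB97M-V/def2-TZVP//B3LYP-D3(BJ)/def2-SVP in the gas phase.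

B: Where do Si2-O9 and Si2-C6 stand beyond the transition state?

A: 98% into the stretch of the path in which the bonds change, the electronic energy at B3LYP-D3(BJ)/def2-SVP in the gas phase stands at 12.5 kcal/mol above the minimum at the reactant end of the path; Si2-O9 is 1.75 Å long (bond order 0.73), Si2-C6 is 2.64 Å long (0.05). The point at 98% of that stretch is not the path's end: its energy stands 16.4 kcal/mol above the minimum at the product end of the path. The calculation gives a reaction energy of -3.9 kcal/mol in electronic energy between the minima at the two ends of the path at B3LYP-D3(BJ)/def2-SVP in the gas phase.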